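`COC(=O)[C@@:4]12C[C@H](Br)[C@@H:6]([CH:3]=[CH:8]1)[O:9][C:2]2=O`

C4 is a bridgehead carbon that bears the ester group, and it is joined to the lactone carbonyl carbon C2, to the alkene carbon C8 and to a ring methylene. C6 is the other bridgehead: it bears the lactone oxygen O9 and the alkene carbon C3, and its neighbour in the ring is the carbon that carries the bromine. The whole step reads `COC(=O)[C@@:4]12C[C@H](Br)[C@@H:6]([CH:3]=[CH:8]1)[O:9][C:2]2=O>>COC(=O)[C:4]1=[CH:8][CH:3]=[CH:6][C@@H](Br)C1.O=[C:2]=[O:9]`. As drawn, from left to right, this step is a retro-Diels-Alder loss of carbon dioxide from the bicyclic adduct of a 2-pyrone and an alkene.

Two bonds break, C4-C2 and C6-O9, and C2 and O9 leave as carbon dioxide, with O9-C2 rising to a double bond. In the ring that remains, C4-C8 and C3-C6 rise to double bonds and C8-C3 drops to a single bond, which leaves the ester group on a conjugated diene.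

From the structures alone, the forecaster reasoned that C6-O9 was the weaker of the two departing bonds. It expected the oxygen to be stabilised by the adjacent carbonyl as C6-O9 stretched, and it expected C6 to take on allylic character through the neighbouring alkene. The forecaster thought that the quaternary bridgehead with its ester would hold C4-C2 back. So C6-O9 should change first, with C4-C2 following inside the same stage. The forecaster expected one saddle and a path in a single stage. It also expected a central transition state, roughly midway. The forecaster reasoned that loss of carbon dioxide from such lactone bridges would demand heating, and it guessed a height for the barrier from that.

Now the path from the reactant end. Energies are given in electronic energy at B3LYP-D3(BJ)/def2-SVP in the gas phase and a barrier is counted from the minimum at the reactant end of the path, unless something else is named. Bond orders are Wiberg bond orders in the IAO basis. Along the path, the atoms to watch are C4, C2, C6 and O9: once 27% of the stretch of the path in which the bonds change lies behind, the electronic energy at B3LYP-D3(BJ)/def2-SVP in the gas phase has come to 22.3 kcal/mol above the minimum at the reactant end of the path; C4-C2 measures 1.66 Å (bond order 0.78), C6-O9 measures 1.87 Å (0.62).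

Where does the transition state lie? The transition state is reached at 51% of the stretch of the path in which the bonds change. The blind forecast that the transition state would be central holds: early or late is judged here by the bond orders: on average the two breaking bonds have come 55% of their way at the transition state (early under 40%, late over 60%), which makes it central; the place on the way, in per cent of the stretch, is a second measure.

How high is the barrier? The calculation arrives at a barrier that comes to 38.0 kcal/mol above the minimum at the reactant end of the path, in electronic energy at ωB97M-V/def2-TZVP//B3LYP-D3(BJ)/def2-SVP in the gas phase. Beside it stands a barrier that comes to 30.8 kcal/mol above the minimum at the reactant end of the path, in electronic energy at B3LYP-D3(BJ)/def2-SVP in the gas phase. The blind forecast of 31.0 kcal/mol for the barrier in electronic energy above the minimum at the reactant end of the path at B3LYP-D3(BJ)/def2-SVP in the gas phase came out 0.2 kcal/mol too high, which counts as a hit.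

Do C6-O9 and C4-C2 change together or one after the other? The blind forecast that C6-O9 would change before C4-C2 along the path has the numbers leaning in its favour: they put C6-O9 ahead, though not by enough on every measure for a firm call. On the stretch itself, C6-O9 is half changed at 41% of the stretch of the path in which the bonds change, and C4-C2 is half changed at 54% of that stretch.

How many stages does the path have? The blind forecast that the path would run in one stage holds: the path has a single stage.

Past the saddle, the eye goes back to C4-C2 and C6-O9: once 96% of the stretch of the path in which the bonds change lies behind, the electronic energy at B3LYP-D3(BJ)/def2-SVP in the gas phase has come to 9.4 kcal/mol above the minimum at the reactant end of the path; C4-C2 measures 2.39 Å (bond order 0.08), C6-O9 measures 2.35 Å (0.04).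

From the point at 96% of that stretch the energy has 29.2 kcal/mol yet to fall to the minimum at the product end of the path. The step has a reaction energy of -19.8 kcal/mol between the minima at the two ends of the path, in electronic energy at B3LYP-D3(BJ)/def2-SVP in the gas phase.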